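Problem: for the fragmentation `C/[C:1](=[N:2]\[H])[O:6][CH2:7][CH:5]=O>>C[C:1]#[N:2].O=[CH2:5].[O:6]=[CH2:7]`, how high is the barrier above the reactant, and where between the two sides does the transition state lie? The convention for the answer is as follows. The data set of Grambow, Pattanaik and Green gives the saddle point and the energies at ωB97X-D3/def2-TZVP: electronic energies with zero-point energy in the gas phase, each side as the set optimised it, the molecules of a side together as one complex. Ours, at B3LYP-D3(BJ)/def2-SVP on the set's geometries, are the bond orders (Wiberg, IAO basis), the IAO charges and any energy named at that level. The set checked that the motion of the imaginary mode fits the bonds that change, and it reports no path followed down from the saddle point.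

Solution. Read the structures as drawn. In the reactant, N2 carries H2 and is doubly bonded to C1; C1 is bonded to O6, O6 to the methylene carbon C7, and C7 to the aldehyde carbon C5. On the product side stand a nitrile and two molecules of formaldehyde. So N2-H2 breaks, C1-O6 breaks, C7-C5 breaks, and C5-H2 forms. The six atoms H2, N2, C1, O6, C7 and C5 make up the ring of the transition state.

The forecaster reasoned that cleaving two skeletal bonds and the bond from nitrogen to hydrogen in one step, with hydrogen going to carbon, should cost a lot of energy. It reasoned that the barrier should be the one typical of thermal fragmentations of neutral molecules. The forecaster expected C7-C5 to be substantially broken but still interacting. It expected H2 to sit roughly between N2 and C5, with the bond to nitrogen stretched.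

How high is the climb? The calculation gives a barrier above the reactant that comes to 79.8 kcal/mol. On this energy: the blind forecast of 46.0 kcal/mol for the barrier was 33.8 kcal/mol too low. The calculation also gives a reaction energy that comes to 24.0 kcal/mol. For the way back it gives a 55.7 kcal/mol reverse barrier above the products' complex.

What does the ring look like at the top? The calculation places C5-H2 at 1.33 Å and N2-H2 at 1.32 Å and C1-O6 at 1.94 Å and C7-C5 at 1.99 Å at the transition state. On the bond from nitrogen to hydrogen: the forecast of 1.35 Å for N2-H2 was 0.03 Å too long, which counts as a hit. On the carbon-carbon bond: the forecast of 2.10 Å for C7-C5 was 0.11 Å too long, which counts as a hit.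

How far has each bond come? By the bond orders, C5-H2 has made 46% of its change in bond order, and N2-H2 has made 56% of its change in bond order. For the two skeletal bonds, C1-O6 has made 69% of its change in bond order, and C7-C5 has made 60% of its change in bond order. Over all four, the four forming and breaking bonds have made 58% of their change in bond order on average. The calculation also yields a synchronicity of 0.92 at the transition state. On the position: the saddle point is central.

The answer: a barrier of 79.8 kcal/mol above the reactant at ωB97X-D3/def2-TZVP; a central transition state.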